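`C[C:6](=[CH:7]/N)/[C:2](N)=[C:1](\C)N`

Which bonds have to be made and which have to change order between C1, C2, C6 and C7 in the step `C[C:6](=[CH:7]/N)/[C:2](N)=[C:1](\C)N>>C[C:6]1=[C:2](N)[C:1](C)(N)[CH:7]1N`? What changes in this step is this: a carbon-carbon bond forms, a carbon-carbon single bond becomes a double bond and two carbon-carbon double bonds become single bonds; the class of this step holds steps that start from one molecule, taken from a public data set and computed anew, that share one pattern of such changes with it. Membership goes by the changing bonds and by which of them share an atom, not by what else the molecule bears; the largest member has 10 non-hydrogen atoms.

C1-C7 forms, and it joins the two ends of a chain of four carbons running C7, C6, C2, C1. C2-C1 drops to a single bond, C6-C7 drops to a single bond, and C2-C6 rises to a double bond. The reactant is an open-chain conjugated diene, with one double bond between C6 and C7, the other between C2 and C1, and a single bond between C2 and C6. C7 bears one hydrogen and an amino group, C6 a methyl group, C2 an amino group, and C1 a methyl group and an amino group. At the saddle point the reacting atoms form a ring of four atoms. The product is a ring of four carbons with one double bond, between C2 and C6. In it C1 and C7 are saturated ring carbons, C1 with a methyl and an amino group, C7 with a hydrogen and an amino group, and the amino group of C2 and the methyl group of C6 stand on the double bond.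

Geometries from B3LYP-D3(BJ)/def2-SVP; on them electronic energies in the gas phase, barriers from the minimum at the reactant end of the path. From B3LYP/def2-SVP to B3LYP-D3(BJ)/def2-SVP this step's barrier goes from 40.2 kcal/mol to 39.9 kcal/mol: by -0.3 kcal/mol. Of its class 388 steps are computed alike: for them that move has a median of -0.5 kcal/mol, and eight of ten lie between -1.2 kcal/mol and +0.1 kcal/mol: this step lies inside that span. The class's median move is small, -0.5 kcal/mol, so it is the allowance that counts; for a next step computed alike expect the barrier at B3LYP-D3(BJ)/def2-SVP within 0.7 kcal/mol of its barrier at B3LYP/def2-SVP plus the class's median: the sum lay that near in eight of ten or more of the steps counted. If nothing is added, this step's barrier at B3LYP/def2-SVP is 0.3 kcal/mol off the one at B3LYP-D3(BJ)/def2-SVP; once the median is added the distance is 0.2 kcal/mol (the sum: 39.7 kcal/mol): within the allowance. This step is one of the 388 steps counted.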